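Two bonds have to be made in `Br[c:3]1[n:6][n:2][cH:7][n:11][n:5]1.CO[C:10]#[CH:9]>>CO[C:10]1=[CH:9][C@@H:7]2[N:2]=[N:6][C@@:3]1(Br)[N:5]=[N:11]2`: C3-C10 and C7-C9. Walk round the ring of the first molecule, `Br[c:3]1[n:6][n:2][cH:7][n:11][n:5]1`, and you meet C3, N6, N2, C7, N11 and N5, a six-membered ring of two carbons and four nitrogens. C3 carries the bromine, C7 carries a hydrogen, and these two carbons stand opposite each other across the ring. The alkyne, `[CH:9]#[C:10]OC`, brings C10, which bears the methoxy group, and C9, which bears a hydrogen. So C10 goes to the carbon with the bromine, and C9 goes to the carbon with the hydrogen.

The new bonds are only part of the job. In the drawn product, N5-N11 and N6-N2 rise to a double bond, while C3-N5, N11-C7, C3-N6 and N2-C7 drop to a single bond. C10-C9, a triple bond in the alkyne, drops to a double bond. The bromine stays on C3 and the methoxy group stays on C10. C3 and C7 end up linked by three bridges, through N6-N2, N5-N11 and C10-C9.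

As drawn, from left to right, this step is a Diels-Alder reaction of an azine with an alkyne.

Anyone planning this step has three things to ask. How high is the barrier? How far does that figure move when the same structures are scored by another method? And where does the step lead?

One saddle point can be quoted as several numbers, so the convention comes first. Here the level is ωB97M-V/def2-TZVP//B3LYP-D3(BJ)/def2-SVP in the gas phase, energies are told in electronic energy and a barrier is measured from the separated molecules, save where something else is named. For this saddle point, the calculation comes to a 16.0 kcal/mol barrier at ωB97M-V/def2-TZVP//B3LYP-D3(BJ)/def2-SVP in the gas phase, in electronic energy, above the separated molecules.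

Now keep the structures and change the method. One set of structures, the saddle point and the minima on both sides as optimised at B3LYP-D3(BJ)/def2-SVP, gives a barrier in electronic energy above the separated molecules in the gas phase of 9.7 kcal/mol at B3LYP-D3(BJ)/def2-SVP, 12.8 kcal/mol at B3LYP-D3(BJ)/def2-TZVP, 9.8 kcal/mol at PBE0-D3(BJ)/def2-TZVP and 16.0 kcal/mol at ωB97M-V/def2-TZVP.

Next, set two of these against the figure from the method that built the geometry. Set against B3LYP-D3(BJ)/def2-SVP, B3LYP-D3(BJ)/def2-TZVP//B3LYP-D3(BJ)/def2-SVP raises the barrier, counted from the separated molecules, by 3.1 kcal/mol; both barriers are in electronic energy in the gas phase. The second comparison uses a different method on the same structures. Set against B3LYP-D3(BJ)/def2-SVP, PBE0-D3(BJ)/def2-TZVP//B3LYP-D3(BJ)/def2-SVP moves the barrier, counted from the separated molecules, by 0.1 kcal/mol: the two values count as about the same; both barriers are in electronic energy in the gas phase.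

That leaves the end of the path. The step shows a -35.5 kcal/mol reaction energy at B3LYP-D3(BJ)/def2-SVP in the gas phase, in electronic energy, between the minima at the two ends of the path. The step has a -38.7 kcal/mol reaction energy at ωB97M-V/def2-TZVP//B3LYP-D3(BJ)/def2-SVP in the gas phase, in electronic energy, between the minima at the two ends of the path.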